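What happens when this substrate meets the fluorophenyl nitrile oxide, and how large is the barrier?

Look at the drawing: `C[C@]1(C[C@@H](OC(=O)CO)[C@@]2([C@H](C)CC[C@]3([C@H]([C@@H]1O)C)C2=CC(C3)=O)C)[CH:1]=[CH2:6].c1cc(ccc1[C:4]#[N+:9][O-:7])F>>C(C(O[C@H]1[C@@]2([C@@H](CC[C@]3([C@H]([C@H](O)[C@](C)([C@H:1]4[O:7][N:9]=[C:4](c5ccc(cc5)F)[CH2:6]4)C1)C)C2=CC(C3)=O)C)C)=O)O`. In the substrate, C6 is a terminal methylene end, double-bonded to C1. C1 bears one hydrogen and is joined to a ring carbon that also carries a methyl group, and the next ring carbon bears a hydroxyl group. The ketone, its ring double bond and the ester group stand elsewhere in the substrate and are unchanged as drawn. In the fluorophenyl nitrile oxide, C4 carries the fluorophenyl ring, with the fluorine para to C4, and has a triple bond to N9. N9 has a positive formal charge, and O7, on N9, has a negative one.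

In kind, the step is a cycloaddition of a nitrile oxide to a terminal alkene.

Now compare the two sides. C6-C4 forms and C1-O7 forms. C6-C1 becomes single. C4-N9 is drawn as a triple bond in the reactant and as a double bond in the product. The product holds a new five-membered ring with one nitrogen and one oxygen in it.

That leaves several open questions. How long is each new bond at the saddle point? How far has each bond changed there? Which partner gives electrons? How large is the barrier, and where does the step finish? The geometries and energies were taken from OrbMol v2, a neural network potential. The potential approximates ωB97M-V/def2-TZVPD. A small network taught on similar steps at the potential's target DFT level corrected both geometries and energies.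

Take the distances. The computed saddle point has a C6-C4 separation of 2.15 Å and C1-O7 at 2.36 Å. For comparison, the calculation shows C6-C4 measuring 1.50 Å at the path's product end and C1-O7 at 1.46 Å at the product end.

Now the bonding, where GFN2-xTB gave the Wiberg bond orders and the charges. The new bonds show a bond order of 0.26 for C6-C4 in the transition structure and a bond order of 0.17 for C1-O7. Beside these stand a bond order of 1.69 for C6-C1, a bond order of 2.09 for C4-N9 and a bond order of 1.34 for N9-O7.

And the electrons? The substrate has given up electron density at the saddle point, and the fluorophenyl nitrile oxide has taken up electron density at the saddle point.

That brings us to the energies. For everything below, gas-phase electronic energy is meant, counted from the isolated molecules. The calculation gives this step a barrier that comes to 10.5 kcal/mol. A single initial conformer lies behind the barrier.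

And where does the step finish? Here the computed figure is a -54.6 kcal/mol reaction energy between the separated, relaxed molecules of both sides. A hydrogen bond that is not drawn joins a hydroxyl hydrogen to O7 at all three points.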